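`c1ccc([CH:7]=[N+:3]=[N-:6])cc1.[CH:1]#[CH:4]>>c1ccc([C@@H:7]2[N:3]=[N:6][CH:4]=[CH:1]2)cc1`

`O=S(=O)(c1ccccc1)[CH:7]=[N+:3]=[N-:6].[CH:1]#[CH:4]>>O=S(=O)(c1ccccc1)[C@H:7]1[N:3]=[N:6][CH:4]=[CH:1]1`

Taken from left to right as drawn, each of the two reactions is a 1,3-dipolar cycloaddition of a diazo compound to an alkyne.

The phenyl member and the phenylsulfonyl member share one partner, ethyne, with its atoms C1 and C4, and one reacting unit in the other partner, the diazo unit C7, N3, N6. On the left-hand side of each reaction stand two separate molecules: ethyne and a diazo compound in which C7 has a double bond to N3, with a positive formal charge on N3 and a negative one on N6. On the right-hand side stands one neutral molecule with a ring of five atoms, in the order C7, N3, N6, C4, C1. Two new bonds are present there: C7-C1 forms and N6-C4 forms, and these close the ring. C7-N3 drops to a single bond, the triple bond C1-C4 is a double bond in the ring, and both formal charges are gone. The one group that is changed is the substituent on C7: a phenyl ring in the phenyl member, and in the phenylsulfonyl member a phenylsulfonyl group, joined through its sulfur atom, which carries two oxygens and a phenyl ring. On both sides of each reaction this group stands directly on C7, an atom whose bonds change.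

The four numbers rest on the structures optimised at B3LYP-D3(BJ)/def2-SVP; both reaction energies are defined alike: the difference between the separate, relaxed molecules of the two sides, with the left-hand side subtracted; reaction energies are ranked with their signs, the more negative being the lower, and not ranked at 1.0 kcal/mol or less apart; the reaction energies compared are electronic ones, for the gas phase.

At B3LYP-D3(BJ)/def2-SVP the phenyl member shows a reaction energy of -49.7 kcal/mol, the phenylsulfonyl member one of -57.7 kcal/mol; the phenylsulfonyl member's reaction energy is the lower of the two, by 8.0 kcal/mol.

The phenyl member's reaction energy at ωB97M-V/def2-TZVP amounts to -53.3 kcal/mol, the phenylsulfonyl member's to -56.2 kcal/mol, so that the phenylsulfonyl member lies 2.9 kcal/mol lower.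

Subtracting the phenyl member's reaction energy from the phenylsulfonyl member's gives the energy of a formal exchange: the phenylsulfonyl member's reaction forwards, the phenyl member's backwards.

Putting ωB97M-V/def2-TZVP in place of B3LYP-D3(BJ)/def2-SVP shifts the phenyl member's reaction energy by -3.6 kcal/mol and the phenylsulfonyl member's by +1.5 kcal/mol; that takes the difference from -8.0 kcal/mol to -2.9 kcal/mol: a change of 5.1 kcal/mol.

From 491 reactions of this class 566 pairs were formed and counted: the median sizes are 2.5 kcal/mol for the shift of a reaction energy and 0.5 kcal/mol for the change of a difference; in eight pairs out of ten the change stays at 1.4 kcal/mol or less; ranking is possible at B3LYP-D3(BJ)/def2-SVP for 448 pairs: at ωB97M-V/def2-TZVP the ranking comes out the same in 405, opposite in 11, too close to call in 32; this pair is one of the pairs counted for the class.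

On a further pair from this class, the difference at ωB97M-V/def2-TZVP can be put equal to the one at B3LYP-D3(BJ)/def2-SVP, a rule that is off by 1.4 kcal/mol or less eight times out of ten; in 405 of the 448 ranked pairs the lower member stays the same; one reaction energy alone shifts by 2.5 kcal/mol in the median, at least double the 0.5 kcal/mol of a difference; the counts compare one setting with the other and give no verdict on either level.

Held against that rule, this pair's difference changes by 5.1 kcal/mol, outside the rule's 1.4 kcal/mol; and the phenylsulfonyl member keeps the lower reaction energy from B3LYP-D3(BJ)/def2-SVP to ωB97M-V/def2-TZVP.

How often such an estimate holds was counted on some computed cases of the class; for further cases it may hold less often.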